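Before anything happens, look at what sits on and next to the atoms that react: `Clc1ccc[n:9]c1.Clc1ccc([C:6](=[O:1])[O:2][OH:7])cc1>>Clc1ccc[n+:9]([O-:7])c1.Clc1ccc([C:6]([OH:1])=[O:2])cc1`. The step drawn here, read from left to right, is an oxidation of a pyridine at nitrogen to its N-oxide by a peracid.

Start on the left with the chloropyridine, a six-membered ring of five carbons and one nitrogen. What sits at N9? Two ring carbons, each bearing a hydrogen, and N9 itself carries neither hydrogen nor charge. You find the chlorine on the ring carbon just beyond one of those two neighbours.

Now turn to the peracid. Its C6 stands on a benzene ring, and a chlorine sits para to C6 on that ring. C6 carries O1 by a double bond and O2 by a single bond. O2 is joined to O7, and O7 bears H7, the hydrogen of the peracid.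

What do you find on the right? One product is the oxide of the chloropyridine, with O7 on N9, a formal plus charge on N9 and a formal minus charge on O7. The other is a carboxylic acid, whose C6 bears O2 as its doubly bonded oxygen and O1 as the oxygen carrying H7.

Which bonds change? Take O7, which passes from O2 to N9: O7-O2 breaks and N9-O7 forms. Take H7, which passes from O7 to O1: O7-H7 breaks and H7-O1 forms. At the carbon, C6-O1 drops to a single bond and O2-C6 rises to a double bond.

All energies are electronic energies in the gas phase; one set of geometries, optimised at B3LYP-D3(BJ)/def2-SVP, serves both levels; each reaction energy is taken between the separate, relaxed molecules of the two sides. The reaction energy of this step is -25.5 kcal/mol at B3LYP-D3(BJ)/def2-SVP, -21.4 kcal/mol at ωB97M-V/def2-TZVP: a shift of +4.1 kcal/mol. Among the 58 steps counted for this class, the same change of level shifts the reaction energy by +4.1 kcal/mol in the median, by +3.8 kcal/mol to +5.0 kcal/mol in eight of ten; this step, one of those counted, lies inside that span. On a further step of the class, its reaction energy at B3LYP-D3(BJ)/def2-SVP plus 4.1 kcal/mol stands for the one at ωB97M-V/def2-TZVP, allowing 0.9 kcal/mol, that span's farthest reach from its median; the margin tells how well the one level can stand in for the other in this class, not how accurate either is. On this step -25.5 kcal/mol plus 4.1 kcal/mol gives -21.4 kcal/mol, which is the value computed at ωB97M-V/def2-TZVP to the tenth.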